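`C/[CH:3]=[CH:9]\[CH:2]=[CH2:6].COC(=O)[CH:8]=[CH2:7]`

The diene `[CH2:6]=[CH:2]/[CH:9]=[CH:3]\C` is common to all four members. Its chain runs C6, C2, C9, C3. C6 is a methylene end with nothing on it, C2 and C9 in the middle each carry one hydrogen, and C3 at the opposite end bears a methyl group. The alkene partner brings two reacting carbons: C7, another methylene end, and C8, which holds the group that varies. There are four such partners: `C=CC(=O)OC` with the methoxycarbonyl group, `C=CC(=O)N(C)C` with the dimethylcarbamoyl group, `C=C[N+](=O)[O-]` with the nitro group and `C=CC=O` with the formyl group.

Drawing the reaction makes the pairing plain. For the methoxycarbonyl member it is `C/[CH:3]=[CH:9]\[CH:2]=[CH2:6].COC(=O)[CH:8]=[CH2:7]>>COC(=O)[C@@H:8]1[C@@H:3](C)[CH:9]=[CH:2][CH2:6][CH2:7]1`. The two bare ends, C6 and C7, are joined to each other, and the two carbons with groups on them, C3 and C8, are joined to each other. Two bonds form, C6-C7 and C3-C8, and none breaks. C2-C9 rises to a double bond, while C6-C2, C9-C3 and C7-C8 each drop to a single bond. The product has a six-membered ring with one double bond in it, and the methyl group and the varied group stand on neighbouring ring carbons. In every member the reacting atoms form a ring of six atoms.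

What differs sits directly on a reacting atom, C8. C6, C2, C9, C3 and C7 carry the same groups throughout. Sorted by the atom that ties the group to C8, the members fall into two sets. In the methoxycarbonyl, dimethylcarbamoyl and formyl members that atom is a carbon double-bonded to oxygen. Its remaining neighbour is what sets these three apart: an oxygen bearing a methyl group, a nitrogen bearing two methyl groups, or a plain hydrogen. In the nitro member C8 is tied to a nitrogen with a formal positive charge, and that nitrogen carries two oxygens, one of them with a formal negative charge.

How high is the climb for each member? Do the three carbonyl groups stay together, and where does the nitro group stand beside them? A word on the energies comes in here: the level is ωB97M-V/def2-TZVP//B3LYP-D3(BJ)/def2-SVP in the gas phase and the energies are given in electronic energy, unless something else is named; a barrier is counted from the separated molecules. In the calculation, in rising order of the barrier in electronic energy above the separated molecules at ωB97M-V/def2-TZVP//B3LYP-D3(BJ)/def2-SVP in the gas phase: the nitro member, 19.4 kcal/mol; the dimethylcarbamoyl member, 22.3 kcal/mol, and the formyl member, 22.3 kcal/mol, and the methoxycarbonyl member, 22.4 kcal/mol, about the same. The spread across the four is a range of 3.0 kcal/mol between the lowest and the highest value of the barrier in electronic energy above the separated molecules at ωB97M-V/def2-TZVP//B3LYP-D3(BJ)/def2-SVP in the gas phase in the series.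

What else changes from member to member? Start with the energy of the whole reaction, from the two open-chain partners to the ring. Computed for all four, in rising order of the reaction energy in electronic energy between the separate, relaxed molecules of the two sides at ωB97M-V/def2-TZVP//B3LYP-D3(BJ)/def2-SVP in the gas phase: the nitro member, -51.5 kcal/mol; the dimethylcarbamoyl member, -47.7 kcal/mol, and the methoxycarbonyl member, -46.8 kcal/mol, about the same; the formyl member, -44.6 kcal/mol.

Now to the transition state itself. Bonds and charges come into play here: charges are IAO charges and bond orders are Wiberg bond orders in the IAO basis, at B3LYP-D3(BJ)/def2-SVP. How far has the ring closure got by then? The transition state is early in all four members. Taking the members in turn, the two forming bonds have made 35% of their change in bond order on average at the transition state of the methoxycarbonyl member, and the two forming bonds have made 36% of their change in bond order on average at the transition state of the dimethylcarbamoyl member. For the other two, the two forming bonds have made 34% of their change in bond order on average at the transition state of the nitro member, and the two forming bonds have made 35% of their change in bond order on average at the transition state of the formyl member.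

The two new bonds differ as drawn: one joins the bare ends, the other joins the carbons with groups on them. Which of the two has come further? At the transition state of the methoxycarbonyl member, C6-C7 is further along than C3-C8, and C6-C7 is further along than C3-C8 at the transition state of the dimethylcarbamoyl member. In the same way, C6-C7 is further along than C3-C8 at the transition state of the nitro member, and C6-C7 is further along than C3-C8 at the transition state of the formyl member.

How far apart are C3 and C8 at that point? In the optimised structures, in rising order of the length of C3-C8 at the transition state: the methoxycarbonyl member, 2.43 Å, and the nitro member, 2.43 Å, and the dimethylcarbamoyl member, 2.44 Å, about the same; the formyl member, 2.57 Å. And how evenly do the two new bonds change? Here the calculation finds, in rising order of the synchronicity at the transition state: the formyl member, 0.64; the nitro member, 0.74, and the dimethylcarbamoyl member, 0.77, and the methoxycarbonyl member, 0.77, about the same.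

The remaining quantity is charge, and the natural place to look is the carbon that holds the varied group. For C8, in rising order of the charge on C8 at the transition state: the dimethylcarbamoyl member, -0.20 e, and the formyl member, -0.20 e, and the methoxycarbonyl member, -0.20 e, about the same; the nitro member, -0.12 e. Its partner in the alkene unit is C7, which carries only hydrogens in every member. There the two carbonyl members with a heteroatom on the group show a charge of -0.25 e on C7 at the transition state of the methoxycarbonyl member and a charge of -0.25 e on C7 at the transition state of the dimethylcarbamoyl member. The remaining two show a charge of -0.26 e on C7 at the transition state of the nitro member and a charge of -0.24 e on C7 at the transition state of the formyl member.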